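`COCS(=O)(=O)[N:8]=[S@:1](C)[C:9](C)(C)[CH3:6]`

H6-N8 has to be made, and H6-C6 and C9-S1 have to be broken, in the reaction `COCS(=O)(=O)[N:8]=[S@:1](C)[C:9](C)(C)[CH3:6]>>COCS(=O)(=O)[NH:8][S:1]C.C[C:9](C)=[CH2:6]`. As drawn, from left to right, this step is a syn elimination of a sulfilimine over five centres, the nitrogen taking the beta hydrogen, giving an alkene and a sulfenamide. The reactant `COCS(=O)(=O)[N:8]=[S@:1](C)[C:9](C)(C)[CH3:6]` is a sulfilimine with a stereogenic sulfur atom, S1. S1 carries a methyl group, the tert-butyl group through C9, and N8, to which it is drawn with a double bond. N8 bears a sulfonyl group, and the sulfonyl sulfur carries two oxygen atoms and a methoxymethyl group. C9 is a quaternary carbon: it holds S1, two methyl groups and C6, itself a methyl carbon that carries H6. Two molecules result. In the sulfenamide `COCS(=O)(=O)[NH:8][S:1]C`, N8 now bears the former H6 and a single bond to sulfur, and S1 now bears the methyl group and N8. In the alkene `[CH2:6]=[C:9](C)C`, C6-C9 rises to a double bond, with C6 as a methylene end. Harmonic frequencies, geometries and energies all come from B3LYP-D3(BJ)/def2-SVP, gas phase; both barriers are heights above the reactant at its lowest located minimum; throughout this class one molecule passes through the saddle point. Vibrations keep half a quantum each even at absolute zero: the zero-point energy; its change on the way to the saddle point goes into the barrier. This step shows 19.4 kcal/mol as electronic barrier and 15.9 kcal/mol with zero-point energy, hence a correction of -3.5 kcal/mol. Four in five corrections among 95 counted steps of this class fall between -3.9 kcal/mol and -3.5 kcal/mol; the median is -3.7 kcal/mol; the step told here lies at the upper end of that range. The class's lesson for a further step: electronic barrier less 3.7 kcal/mol for the barrier with zero-point energy; a margin of 0.2 kcal/mol covered at least four in five counted steps. Applied here the rule yields 15.7 kcal/mol, the calculation 15.9 kcal/mol; that leaves 0.2 kcal/mol, which is inside the margin. This step's electronic barrier is better taken from ωB97M-V/def2-TZVP, which on the same geometries gives 32.3 kcal/mol.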